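`O[CH2:7][C:4]#[C:8][CH:1]=[O:3]`

Both members carry an aldehyde at one end of a carbon-carbon triple bond and a saturated carbon, C7, at the other. In the hydroxy member `[O:3]=[CH:1][C:8]#[C:4][CH2:7]O` C7 bears a hydroxy group; in the hydrogen member `CC#CC=O` a hydrogen atom stands in its place. The varied group thus sits directly on an atom that gives up a bond. In the step, written for the hydroxy member as `O[CH2:7][C:4]#[C:8][CH:1]=[O:3]>>O[CH:7]=[C:4]=[C:8]=[CH:1][OH:3]`, C7-H7 breaks and O3-H7 forms. C7-C4 rises to a double bond, C4-C8 drops to a double bond, C8-C1 rises to a double bond, and C1-O3 drops to a single bond. The reacting atoms H7, C7, C4, C8, C1 and O3 form a ring of six atoms at the transition state, and the product is a chain of cumulated double bonds with a hydroxy group on C1.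

The forecaster reasoned that an oxygen lone pair next to the departing hydrogen would weaken the bond to it by relieving electron deficiency at C7. It reasoned also that a hydroxy group on the new cumulene terminus should stabilise the product, and that part of this stabilisation would be felt at the transition state. The inductive pull of the oxygen was thought to work slightly against this. The forecaster expected the hydroxy member to have the lower barrier, by a moderate amount.

For all energies that come next, barriers are counted from the minimum at the reactant end of the path; unless something else is named they are given in electronic energy, in the gas phase, at ωB97M-V/def2-TZVP//B3LYP-D3(BJ)/def2-SVP. On the order of the two members, the blind forecast that the hydroxy member would have the lower barrier holds: the barrier in electronic energy above the minimum at the reactant end of the path at ωB97M-V/def2-TZVP//B3LYP-D3(BJ)/def2-SVP in the gas phase for the hydroxy member, 59.9 kcal/mol, is lower than that for the hydrogen member, 61.7 kcal/mol. In the calculation, the barrier in electronic energy above the minimum at the reactant end of the path at ωB97M-V/def2-TZVP//B3LYP-D3(BJ)/def2-SVP in the gas phase of the hydroxy member lies 1.8 kcal/mol below that of the hydrogen member. The blind forecast of 2.5 kcal/mol for the gap by which the hydroxy member would lie below the other, both barriers taken in electronic energy above the minimum at the reactant end of the path at ωB97M-V/def2-TZVP//B3LYP-D3(BJ)/def2-SVP in the gas phase, came out 0.7 kcal/mol too large, which counts as a hit.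

The next question is how far the bonds to H7 have come at each saddle point. Here bond orders are Wiberg bond orders in the IAO basis, at B3LYP-D3(BJ)/def2-SVP. By that scale the two members are about the same in the mean share of their change in bond order that the two forming and breaking bonds have made, the share of its change in bond order that O3-H7 has made, the share of its change in bond order that C7-H7 has made and the synchronicity, all at the transition state. As to its place on the path, the transition state is central in both members. At the end of the step, the reaction energy in electronic energy between the minima at the two ends of the path at ωB97M-V/def2-TZVP//B3LYP-D3(BJ)/def2-SVP in the gas phase for the hydroxy member, 12.0 kcal/mol, is lower than that for the hydrogen member, 16.7 kcal/mol. At the level of the geometries themselves, the hydroxy member has a barrier of 55.8 kcal/mol in electronic energy above the minimum at the reactant end of the path at B3LYP-D3(BJ)/def2-SVP in the gas phase for the hydroxy member. The optimised path of the other shows a barrier of 59.8 kcal/mol in electronic energy above the minimum at the reactant end of the path at B3LYP-D3(BJ)/def2-SVP in the gas phase for the hydrogen member.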